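In `[CH2:8]=[N+:6]=[N-:9].CN(Cc1ccccc1)[C:7]#[N:5]>>CN(Cc1ccccc1)[C:7]1=[N:5][N:9]=[N:6][CH2:8]1` the bonds to be made are C8-C7 and N9-N5, and the bonds to be taken down in order are C8-N6 and C7-N5. As drawn, from left to right, this step is a 1,3-dipolar cycloaddition of a diazo compound to a nitrile.

The diazo compound is diazomethane, `[CH2:8]=[N+:6]=[N-:9]`. It is a chain of three atoms. C8 carries two hydrogens and a double bond to N6. N6 bears the formal plus charge and has a second double bond, to the end nitrogen N9. N9 bears the formal minus charge. The two ends of this chain, C8 and N9, are the atoms that take on new partners.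

The nitrile is `CN([C:7]#[N:5])Cc1ccccc1`, a cyanamide. Its cyano group, with C7 triple-bonded to N5, is attached through C7 to an amine nitrogen. That amine nitrogen also carries a methyl group and a benzyl group, and neither group has a bond on the list of changes. N5 is the open end of the cyano group and carries no substituent.

The pairing runs end to end. C8 joins C7 in a new carbon-carbon bond, and N9 joins N5 in a new nitrogen-nitrogen bond. C8-N6 drops to a single bond. C7-N5 drops from a triple to a double bond. N6-N9 is drawn as a double bond on both sides of the arrow. At the saddle point the reacting atoms C8, N6, N9, N5 and C7 form a ring of five atoms.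

The product, `CN(Cc1ccccc1)[C:7]1=[N:5][N:9]=[N:6][CH2:8]1`, is new in one thing above all: a five-membered ring of two carbons and three nitrogens, with the formal charges gone. In it, C8 is a ring methylene, and C7 keeps the amine nitrogen as its substituent.

The geometries come from B3LYP-D3(BJ)/def2-SVP; the barriers, electronic energies in the gas phase, count from the separated molecules. Between B3LYP-D3(BJ)/def2-SVP and B3LYP-D3(BJ)/def2-TZVP this step's barrier moves by +2.6 kcal/mol: from 17.3 kcal/mol to 19.9 kcal/mol. Eight of ten of the 44 steps of its class computed alike show a move between +2.3 kcal/mol and +5.6 kcal/mol, with a median of +3.0 kcal/mol: this step lies inside that span. In eight of ten or more of these steps the class's median, added to the barrier at B3LYP-D3(BJ)/def2-SVP, gave the barrier at B3LYP-D3(BJ)/def2-TZVP to within 2.6 kcal/mol: on a next step of the class computed alike allow for that much. On this step itself 17.3 kcal/mol with the median added gives 20.3 kcal/mol, 0.4 kcal/mol from the 19.9 kcal/mol at B3LYP-D3(BJ)/def2-TZVP: within that allowance; without the median added the miss is 2.6 kcal/mol; this step is one of the 44 steps counted.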